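`C=[C:8]=[N:5][C:7](C)=[O:6].[H][H]`

Two bonds have to be made, C8-Ha and O6-Hb, and one has to be broken, Hb-Ha. The reactants are `C=[C:8]=[N:5][C:7](C)=[O:6]` and `[H][H]`, and the product is `C=[CH:8]/[N:5]=[C:7](/C)[OH:6]`.

Where do the two hydrogen atoms end up? Ha goes to C8, the middle carbon of the cumulated chain, and Hb goes to O6, the oxygen of the acetyl group. Between C8 and O6 lie N5 and C7, so the drawn double bonds must move as well. C7-O6 drops to a single bond. C7-N5 rises to a double bond. C8-N5 drops to a single bond.

What shape does the saddle point take? Counting round from Hb through Ha, C8, N5, C7 and O6 returns to Hb. The reacting atoms at the saddle point form a ring of six atoms.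

How high is the barrier for this step? An energy needs its convention stated beforehand: what follows is electronic energy at B3LYP-D3(BJ)/def2-SVP in the gas phase wherever nothing else is named, with each barrier counted from the separated molecules. At the geometry's own level the calculation gives a barrier of 19.8 kcal/mol in electronic energy above the separated molecules at B3LYP-D3(BJ)/def2-SVP in the gas phase.

What does the barrier come to when the geometries are kept and the dispersion term is left out of the name? The single points give a barrier of 22.1 kcal/mol in electronic energy above the separated molecules at B3LYP/def2-SVP//B3LYP-D3(BJ)/def2-SVP in the gas phase. As for the shift, set against B3LYP-D3(BJ)/def2-SVP, B3LYP/def2-SVP//B3LYP-D3(BJ)/def2-SVP raises the barrier, counted from the separated molecules, by 2.3 kcal/mol, both in electronic energy in the gas phase.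

What does the remaining level give, which has another name for both of its parts? Here the calculation gives a barrier of 28.0 kcal/mol in electronic energy above the separated molecules at M06-2X/def2-TZVP//B3LYP-D3(BJ)/def2-SVP in the gas phase. As for the shift at this level, set against B3LYP-D3(BJ)/def2-SVP, M06-2X/def2-TZVP//B3LYP-D3(BJ)/def2-SVP raises the barrier, counted from the separated molecules, by 8.2 kcal/mol, both in electronic energy in the gas phase.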